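`COC(=O)[N-:5]/[N+:4](C)=[N:7]/C.C[C:2]#[C:3]C(F)F`

The ring in which the bonds change holds five atoms at the saddle point, N5, N4, N7, C2 and C3, and the reaction that assembles them is `COC(=O)[N-:5]/[N+:4](C)=[N:7]/C.C[C:2]#[C:3]C(F)F>>COC(=O)[N:5]1[N:4](C)[N:7](C)[C:2](C)=[C:3]1C(F)F`. The first reactant, `C/[N:7]=[N+:4](\C)[N-:5]C(=O)OC`, is an open chain of three nitrogens. N5 at one end bears the ester group and a formal negative charge, N4 in the middle bears a methyl group and a formal positive charge, and N7 at the other end bears a methyl group and is joined to N4 by a double bond. The second reactant, `C[C:2]#[C:3]C(F)F`, has a carbon-carbon triple bond between C2, which bears a methyl group, and C3, which bears the difluoromethyl group. Each end of the chain has a carbon of the triple bond to bond to, and the middle nitrogen N4 takes no new bond. Which end goes to which carbon? The chain and the triple bond each differ at their two ends, so two pairings can be drawn, and this step is the one that joins N7 to C2 and N5 to C3. The product `COC(=O)[N:5]1[C:3](C(F)F)=[C:2](C)[N:7](C)[N:4]1C` is a five-membered ring of three adjacent nitrogens and two carbons. Its one ring double bond lies between C2 and C3, and the formal charges of N5 and N4 are gone: each ring nitrogen is neutral as drawn, with three bonds. Every atom of the two reactants stands in the product.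

No structure was relaxed in a solvent: each number there rests on single points at the gas-phase geometries and is set against the gas phase; energies are electronic, at B3LYP-D3(BJ)/def2-SVP, the barrier counted from the complex of the two partners; 0.5 kcal/mol or less counts as about the same. For the closure of this ring, the calculation gives a barrier of 16.5 kcal/mol in the gas phase. N7 and C2 each carry a methyl group, so the new bond at that end links two methyl-bearing atoms. The conductor-like model raises the barrier by 2.3 kcal/mol in acetonitrile and raises it by 1.3 kcal/mol in toluene. At the other end of the chain, N5 carries the ester group and C3 the difluoromethyl group. SMD raises the barrier by 2.4 kcal/mol in acetonitrile and raises it by 1.1 kcal/mol in toluene. The conductor-like model and SMD lie within 0.5 kcal/mol of each other in the barrier, for each solvent. In the product the ester group stays on N5. The charges are IAO charges. The labelled atoms are the three chain nitrogens N5, N4 and N7 and the two triple-bond carbons C2 and C3; at them N7-C2 and N5-C3 form, N7-N4 drops to a single bond and C2-C3 drops to a double bond. At the transition state the labelled atoms bear 0.25 e less charge, signs aside, than at the reactant end of the path. Of every 100 steps computed alike whose labelled atoms bear over 0.10 e less charge, signs aside, at the transition state, acetonitrile in the conductor-like model lowers the barrier in 31, leaves it about the same in 36 and raises it in 33: this step is one of the 33 with the higher barrier; in SMD acetonitrile raises this step's barrier.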